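Start with what is drawn. The reactant is `CC[C@H:5]([CH:8]=[CH2:7])[O:6][C:4](N(C)C)=[CH2:9]`. C5 bears an ethyl group, a vinyl group made of C8 and C7, and the oxygen O6. O6 is bonded on its other side to C4, and C4 carries a dimethylamino group and a terminal methylene, C9. The product is `CC/[CH:5]=[CH:8]/[CH2:7][CH2:9][C:4](N(C)C)=[O:6]`, in which C4 and O6 are drawn as the carbonyl of a dimethylamide and C5 and C8 as a trans alkene.

Which bonds must change? C9-C7 forms and O6-C5 breaks. C4-O6 rises to a double bond, and C5-C8 rises to a double bond. C9-C4 drops to a single bond, and C8-C7 drops to a single bond. The reacting atoms C9, C4, O6, C5, C8 and C7 form a ring of six atoms at the transition state, and its shape is a chair.

What would one expect from these structures alone? The forecaster reasoned that the nitrogen lone pair would support the developing carbonyl as the bond from oxygen to C5 stretches. The forecaster pictured partial positive charge spread over the allyl part, and it reasoned that the cleavage at oxygen should therefore change before the new carbon-carbon bond. The same support from nitrogen was expected to bring the barrier down relative to a plain allyl vinyl ether. The forecaster thought that both bond changes would be partly advanced at the saddle point, so the transition state was guessed to be central. A single saddle with no intermediate was expected.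

Two conventions come before any number. For the energies, the level is B3LYP-D3(BJ)/def2-SVP in the gas phase and the energies are given in electronic energy, unless something else is named; a barrier is counted from the minimum at the reactant end of the path. For the bonds, by bond order is meant the Wiberg bond order in the IAO basis, by charge the IAO charge.

Where do the two sigma bonds stand on the way to the top? Look at the gap from C9 to C7 and at the link from O6 to C5: at 26% of the stretch of the path in which the bonds change the electronic energy at B3LYP-D3(BJ)/def2-SVP in the gas phase is 15.1 kcal/mol above the minimum at the reactant end of the path, with C9-C7 at 2.54 Å (bond order 0.15), O6-C5 at 1.70 Å (0.66).

How high is the top? The calculation finds an 18.0 kcal/mol barrier in electronic energy above the minimum at the reactant end of the path at B3LYP-D3(BJ)/def2-SVP in the gas phase. Beside it stands a 23.7 kcal/mol barrier in electronic energy above the minimum at the reactant end of the path at ωB97M-V/def2-TZVP//B3LYP-D3(BJ)/def2-SVP in the gas phase. Against the first of these numbers, the blind forecast of 23.0 kcal/mol for the barrier in electronic energy above the minimum at the reactant end of the path at B3LYP-D3(BJ)/def2-SVP in the gas phase came out 5.0 kcal/mol too high.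

Where on the path does the saddle point lie? The transition state comes at 40% of the stretch of the path in which the bonds change. The blind forecast that the transition state would be central does not hold: judged by how far the bond changes have come, the transition state is early.

Now the sequence of the two sigma bonds. At the saddle point itself, at the transition state, C9-C7 is less advanced than O6-C5. Along the path, O6-C5 is half changed at 40% of the stretch of the path in which the bonds change, and C9-C7 is half changed at 55% of that stretch. The blind forecast that O6-C5 would change before C9-C7 along the path has the numbers leaning its way: they put O6-C5 ahead, though not by enough on every measure for a firm call.

Is there a resting place anywhere between the two ends? On the number of stages, the forecast that the path would run in one stage holds: the path has a single stage.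

What remains is the product end, where the same two distances are worth a last look: at 100% of the stretch of the path in which the bonds change the electronic energy at B3LYP-D3(BJ)/def2-SVP in the gas phase is 16.3 kcal/mol below the minimum at the reactant end of the path, with C9-C7 at 1.64 Å (bond order 0.93), O6-C5 at 2.35 Å (0.04).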